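What has to be known before anyone quotes a barrier? The drawing comes first: `COc1cccc([N+:9](=[CH2:7])[C-:2](C#N)[C:6](C)=[O:5])c1>>COc1cccc([N:9]2[CH2:7][O:5][C:6](C)=[C:2]2C#N)c1`. On the left, N9 carries the methylene end C7, the aryl ring with its methoxy group, and C2. C2 bears the cyano group and a bond to C6, and C6 holds a methyl group and O5. The formal positive charge stands on N9 and the formal negative charge on C2. On the right, neither charge remains, and the product as drawn holds a five-membered ring. One bond is drawn as new: C7-O5 forms. C2-C6 rises to a double bond, N9-C7 drops to a single bond, and C6-O5 drops to a single bond. The step drawn here, read from left to right, is a ring closure of an acyl azomethine ylide to a 4-oxazoline.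

How high is the climb to the saddle point? From which starting point is it counted? Does the number stay put when the level changes, and when the medium does?

The setting, unless another is named: electronic energy, ωB97M-V/def2-TZVP//B3LYP-D3(BJ)/def2-SVP, the gas phase, with a barrier measured from the reactant at its lowest located minimum. The climb to the saddle point comes to a barrier of 4.6 kcal/mol at ωB97M-V/def2-TZVP//B3LYP-D3(BJ)/def2-SVP in the gas phase, in electronic energy, above the reactant at its lowest located minimum.

A sceptic asks next where the count begins. One molecule stands on the left of the arrow, with no partner to separate from. The path itself offers a starting point of its own, and that count comes out as a barrier of 4.6 kcal/mol at ωB97M-V/def2-TZVP//B3LYP-D3(BJ)/def2-SVP in the gas phase, in electronic energy, above the minimum at the reactant end of the path.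

What does the number owe to the level? Level after level on the same structures (the saddle point and the minima on both sides, from B3LYP-D3(BJ)/def2-SVP), the barrier in electronic energy above the reactant at its lowest located minimum in the gas phase reads 5.9 kcal/mol at B3LYP-D3(BJ)/def2-SVP, 5.9 kcal/mol at B3LYP-D3(BJ)/def2-TZVP, 7.1 kcal/mol at M06-2X/6-311+G(d,p), 5.5 kcal/mol at ωB97X-D/def2-SVP and 4.6 kcal/mol at ωB97M-V/def2-TZVP. Each of these can be held against the level that made the geometries. Does the basis alone matter, with the functional kept? From B3LYP-D3(BJ)/def2-SVP to B3LYP-D3(BJ)/def2-TZVP//B3LYP-D3(BJ)/def2-SVP the barrier, counted from the reactant at its lowest located minimum, moves by 0.0 kcal/mol: the two values count as about the same; both barriers are in electronic energy in the gas phase. What of a new functional and a new basis at once? From B3LYP-D3(BJ)/def2-SVP to M06-2X/6-311+G(d,p)//B3LYP-D3(BJ)/def2-SVP the barrier, counted from the reactant at its lowest located minimum, rises by 1.2 kcal/mol; both barriers are in electronic energy in the gas phase. And a new functional on the same basis? From B3LYP-D3(BJ)/def2-SVP to ωB97X-D/def2-SVP//B3LYP-D3(BJ)/def2-SVP the barrier, counted from the reactant at its lowest located minimum, moves by 0.4 kcal/mol: the two values count as about the same; both barriers are in electronic energy in the gas phase.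

The medium remains, tested with two continuum models in each of two solvents. Does a surrounding continuum move the barrier? The barrier, counted from the reactant at its lowest located minimum, moves by 0.2 kcal/mol on the way from the gas phase into a conductor-like polarizable continuum model of acetonitrile, at B3LYP-D3(BJ)/def2-SVP, in electronic energy: the two values count as about the same. The second model of that solvent needs its own check: the barrier, counted from the reactant at its lowest located minimum, moves by 0.5 kcal/mol on the way from the gas phase into the SMD (solvation model based on density) continuum model of acetonitrile, at B3LYP-D3(BJ)/def2-SVP, in electronic energy: the two values count as about the same. Then comes the other solvent. The barrier, counted from the reactant at its lowest located minimum, moves by 0.1 kcal/mol on the way from the gas phase into a conductor-like polarizable continuum model of toluene, at B3LYP-D3(BJ)/def2-SVP, in electronic energy: the two values count as about the same. Its second model gives a line of its own: the barrier, counted from the reactant at its lowest located minimum, moves by 0.3 kcal/mol on the way from the gas phase into the SMD (solvation model based on density) continuum model of toluene, at B3LYP-D3(BJ)/def2-SVP, in electronic energy: the two values count as about the same.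

Where does the step lead? The step has a reaction energy of -8.2 kcal/mol at B3LYP-D3(BJ)/def2-SVP in the gas phase, in electronic energy, between the minima at the two ends of the path. The step shows a reaction energy of -12.1 kcal/mol at ωB97M-V/def2-TZVP//B3LYP-D3(BJ)/def2-SVP in the gas phase, in electronic energy, between the minima at the two ends of the path.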